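`N#C[C:5]1(C#N)[CH2:6][N:2]1c1ccc(C2CCC2)cc1`

Two cyano groups sit on C5, an aryl ring with a cyclobutyl group at its para position sits on N2, and C6 carries two hydrogens and no other substituent, in the reaction `N#C[C:5]1(C#N)[CH2:6][N:2]1c1ccc(C2CCC2)cc1>>N#C[C-:5](C#N)[N+:2](c1ccc(C2CCC2)cc1)=[CH2:6]`. As drawn, from left to right, this step is a ring opening of an aziridine to an azomethine ylide.

What is the reactant? It is a three-membered ring of one nitrogen and two carbons, with no formal charge anywhere. The ring atoms are N2, C5 and C6. N2 has three single bonds: one to each ring carbon and one to the aryl ring. C5 has four single bonds: to N2, to C6 and to the carbon of each cyano group, and it holds no hydrogen. The aryl ring is a six-membered benzene ring with two substituents opposite each other, N2 and the cyclobutyl group, a four-membered ring joined through one of its carbons.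

Which bonds change? C5-C6 breaks. This is the ring bond that faces N2, and its loss opens the ring. N2-C6 rises to a double bond. N2 and C5 stay joined, and N2 keeps the aryl ring. No hydrogen moves.

What is new in the product? C6 is now a terminal methylene, and N2 bears a formal positive charge. C5 bears a formal negative charge next to its two cyano groups. The two formal charges cancel, and no atom is gained or lost, so reactant and product are isomers.

The geometries come from B3LYP-D3(BJ)/def2-SVP; the barriers, electronic energies in the gas phase, count from the reactant at its lowest located minimum. From B3LYP-D3(BJ)/def2-SVP to ωB97M-V/def2-TZVP this step's barrier goes from 24.1 kcal/mol to 32.1 kcal/mol: by +8.0 kcal/mol. The class's own record, 57 steps computed alike: a median move of +8.1 kcal/mol, eight of ten from +7.3 kcal/mol to +8.3 kcal/mol: this step lies inside that span. For a next step of this class computed alike: add the class's median to the barrier at B3LYP-D3(BJ)/def2-SVP and allow for 0.8 kcal/mol: so near the sum came to the barrier at ωB97M-V/def2-TZVP in eight of ten or more of these steps. Held against this step: the sum, 32.2 kcal/mol, lies 0.1 kcal/mol from the barrier at ωB97M-V/def2-TZVP, 32.1 kcal/mol: inside the allowance.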